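How much do two kinds of calculation differ on the barrier of this step, and what do I allow for on the next step of its kind?

Start with the groups that the drawing puts on and next to the reacting atoms: `N#C[C@@H:1]([OH:9])[CH:8]=[O:7]>>N#C[C:1](=[O:9])[CH2:8][OH:7]`. The steps classed with this one are steps that start from one molecule, taken from two public data sets and computed anew; they share one pattern of bonds with it: a carbon-hydrogen bond forms, a hydrogen-oxygen bond forms, a carbon-hydrogen bond breaks, a hydrogen-oxygen bond breaks, a carbon-oxygen single bond becomes a double bond and a carbon-oxygen double bond becomes a single bond. The class takes in which changing bonds share an atom and leaves out all else in a structure; in size the members go up to 10 non-hydrogen atoms.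

Now the step itself. The reactant `N#C[C@@H:1]([OH:9])[CH:8]=[O:7]` is a chain of three carbons. C1 is its middle carbon, a stereocentre as drawn, and it carries four different groups: the cyano group, the hydroxyl group of O9 and H9, the hydrogen H1, and the aldehyde carbon C8. C8 is double-bonded to O7 and carries one hydrogen of its own. The two hydrogens H1 and H9 are the atoms that change partners. H1 passes from C1 to C8: C1-H1 breaks and C8-H1 forms. H9 passes from O9 to O7: O9-H9 breaks and O7-H9 forms. In the same step, O9-C1 rises to a double bond and C8-O7 drops to a single bond. At the saddle point the reacting atoms C1, H1, C8, O7, H9 and O9 form a ring of six atoms. What is new in the product `N#C[C:1](=[O:9])[CH2:8][OH:7]` is the ketone group at C1, with O9 as its oxygen, and at C8 a methylene end bearing the hydroxyl group of O7 and the former H9; the stereocentre is gone.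

The geometries come from B3LYP-D3(BJ)/def2-SVP; the barriers, electronic energies in the gas phase, count from the minimum at the reactant end of the path. From M06-2X/def2-TZVP to ωB97M-V/def2-TZVP this step's barrier goes from 48.4 kcal/mol to 47.4 kcal/mol: by -1.0 kcal/mol. For that change the class's median is -0.9 kcal/mol over 80 steps computed alike; eight of ten lie between -1.5 kcal/mol and -0.3 kcal/mol; this step lies inside that span. What to allow for on a next step of this class computed alike: 0.6 kcal/mol around the barrier at M06-2X/def2-TZVP with the class's median added, as in eight of ten or more of these steps. If nothing is added, this step's barrier at M06-2X/def2-TZVP is 1.0 kcal/mol off the one at ωB97M-V/def2-TZVP; the class's median added gives a sum of 47.5 kcal/mol, 0.1 kcal/mol away: within the allowance. This step is one of the 80 steps counted.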